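`COc1cccc([C-:2]([CH:6]=[CH2:8])[N+:9]#[C:1]C)c1`

A meta-methoxyphenyl ring and a vinyl group sit on the formally anionic carbon C2 in `COc1cccc([C-:2]([CH:6]=[CH2:8])[N+:9]#[C:1]C)c1>>COc1cccc([C:2]2=[CH:6][CH2:8][C:1](C)=[N:9]2)c1`, and a methyl group sits on C1, the carbon triply bonded to N9. As drawn, from left to right, this step is a 1,5-electrocyclisation of a C-vinyl nitrile ylide. In the reactant, the reacting chain runs C8, C6, C2, N9, C1, with a formal negative charge on C2 and a formal positive charge on N9. C8 is a methylene end, doubly bonded to C6, which carries one hydrogen. The product contains a five-membered ring of four carbons and one nitrogen, and neither formal charge of the reactant appears in it. The one new bond is C1-C8, which joins the two ends of the chain. No bond is lost. C6-C8 drops to a single bond, and C2-C6 rises to a double bond. C1-N9, drawn triple in the reactant, is drawn double in the product. In the product, C1 is bonded to the methyl group, to C8 and to N9, and C8 is a methylene group between C1 and C6. C2 is bonded to the aryl ring, to N9 and to C6.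

Reaction energies are differences between the reactant and the product, each at its lowest located minimum; the comparison is of electronic energies in the gas phase; the geometries come from B3LYP-D3(BJ)/def2-SVP and stay the same at both levels. This step's reaction energy is -43.5 kcal/mol at B3LYP-D3(BJ)/def2-SVP and -42.2 kcal/mol at B3LYP-D3(BJ)/def2-TZVP: the reaction energy shifts by +1.3 kcal/mol. For this class (99 counted steps), the median shift is +1.2 kcal/mol and eight of ten fall between +0.6 kcal/mol and +1.9 kcal/mol; this step is among those counted and lies inside that span. On a further step of the class, the class's rule gives its reaction energy at B3LYP-D3(BJ)/def2-TZVP as the one at B3LYP-D3(BJ)/def2-SVP plus 1.2 kcal/mol, usually to within 0.7 kcal/mol (how far the span above reaches from its median); it is the shift's spread that the margin measures: how near either level comes to the true value is another matter. Worked on this step, -43.5 kcal/mol plus 1.2 kcal/mol makes -42.3 kcal/mol, against -42.2 kcal/mol at B3LYP-D3(BJ)/def2-TZVP, a gap of 0.1 kcal/mol, inside the margin.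

How often such an estimate holds was counted on some computed cases of the class; for further cases it may hold less often.

With the geometries unchanged, a better level, ωB97M-V/def2-TZVP, gives this step a reaction energy of -52.5 kcal/mol.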